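The bonds to be made in `COC(=O)C[N+:4](=[CH2:2])[O-:8].COC[CH:3]=[CH2:9]>>COC[C@@H:3]1[O:8][N:4](CC(=O)OC)[CH2:2][CH2:9]1` are C2-C9 and O8-C3. C2 is the methylene carbon doubly bonded to the positively charged N4, and O8 is the negatively charged oxygen on that same nitrogen. N4 also carries the methylene group that leads to the ester group. On the alkene, C9 is the terminal methylene carbon and C3 is the carbon that bears the methoxymethyl group. C2-N4 drops to a single bond, and C9-C3 drops to a single bond. The new ring of the drawn product holds five atoms: O8, N4, C2, C9 and C3. As drawn, from left to right, this step is a 1,3-dipolar cycloaddition of a nitrone to an alkene. The saddle point on this path is the exo one, and its reacting atoms form a ring of five.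

How high is the barrier of this step? From which starting point is it counted, and how far does the number move when the method changes while the structures stay? Here the level is ωB97M-V/def2-TZVP//B3LYP-D3(BJ)/def2-SVP in the gas phase, energies are told in electronic energy and a barrier is measured from the separated molecules, save where something else is named. For the addition of the two molecules, the calculation gives a barrier of 10.1 kcal/mol at ωB97M-V/def2-TZVP//B3LYP-D3(BJ)/def2-SVP in the gas phase, in electronic energy, above the separated molecules. The two partners also form a complex, a minimum at the reactant end of the path, and that minimum is a starting point of its own. The same saddle point then carries a barrier of 14.0 kcal/mol at ωB97M-V/def2-TZVP//B3LYP-D3(BJ)/def2-SVP in the gas phase, in electronic energy, above the complex of the two partners. How far apart do the two zeros lie? Counted from the complex of the two partners the barrier in electronic energy at B3LYP-D3(BJ)/def2-SVP in the gas phase is 6.4 kcal/mol higher than counted from the separated molecules. Keep basis-set superposition in mind: with a double-zeta basis, partners that sit close use each other's basis functions, so the complex and the saddle point both come out a few kcal/mol too low relative to the separated molecules.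

The next question concerns the method that supplies the energy. Which number does each method give for one and the same saddle point? The barrier in electronic energy above the separated molecules in the gas phase, always with the saddle point and the minima on both sides as optimised at B3LYP-D3(BJ)/def2-SVP, comes to 3.9 kcal/mol at B3LYP-D3(BJ)/def2-SVP, 2.5 kcal/mol at B3LYP-D3(BJ)/6-31G(d), 6.9 kcal/mol at ωB97X-D/def2-SVP, 11.3 kcal/mol at ωB97X-D/def2-TZVP and 10.1 kcal/mol at ωB97M-V/def2-TZVP. Taking the methods in turn, set against B3LYP-D3(BJ)/def2-SVP, B3LYP-D3(BJ)/6-31G(d)//B3LYP-D3(BJ)/def2-SVP lowers the barrier, counted from the separated molecules, by 1.4 kcal/mol; both barriers are in electronic energy in the gas phase. Next, set against B3LYP-D3(BJ)/def2-SVP, ωB97X-D/def2-SVP//B3LYP-D3(BJ)/def2-SVP raises the barrier, counted from the separated molecules, by 3.0 kcal/mol; both barriers are in electronic energy in the gas phase. Finally, set against B3LYP-D3(BJ)/def2-SVP, ωB97X-D/def2-TZVP//B3LYP-D3(BJ)/def2-SVP raises the barrier, counted from the separated molecules, by 7.4 kcal/mol; both barriers are in electronic energy in the gas phase.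

Where does the step lead? The path ends at the ring of `COC[C@H]1CCN(CC(=O)OC)O1`. The ring closure has a -33.0 kcal/mol reaction energy at ωB97M-V/def2-TZVP//B3LYP-D3(BJ)/def2-SVP in the gas phase, in electronic energy, between the minima at the two ends of the path. The calculation also gives a -28.2 kcal/mol reaction energy at B3LYP-D3(BJ)/def2-SVP in the gas phase, in electronic energy, between the minima at the two ends of the path.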